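What the forecaster could see: the drawn structures, the list of bonds that change, the level of theory and the medium, and what was being asked. What it could not see: any number from the calculation. The reaction as drawn is `CO[CH:9]=[CH2:5].C[CH:7]1C[C:8]1(C)[NH2:1]>>[H]/[N:1]=[C:8](\C)C[CH:7](C)[CH:9](OC)[CH3:5]`. Partner A is `C[CH:7]1C[C:8]1(C)[NH2:1]`, which bears N1, H1, C7 and C8, and partner B is `[CH2:5]=[CH:9]OC`, which bears C5 and C9.

Read the structures first. Partner A has a three-membered ring made of C7, C8 and an unlabelled methylene. C7 carries a methyl group, while C8 carries a methyl group and the amino nitrogen N1. Partner B has a terminal methylene C5, double-bonded to C9, and C9 carries the methoxy group. Two bonds form, H1-C5 and C7-C9, and two break, N1-H1 and C8-C7. C8-N1 rises to a double bond and C9-C5 drops to a single bond. The ring's methylene stays attached to C7 and C8, so the three-membered ring opens into a chain. N1, H1, C5, C9, C7 and C8 make up a ring of six atoms at the transition state.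

The forecaster pictured one concerted cycle modelled on an ene reaction, with the ring sigma bond in the place of the usual allylic pi bond. The forecaster reasoned that opening the ring would lower the barrier relative to a ring-free homologue. It argued that an amine hydrogen would be a poor donor toward a neutral alkene. It reasoned that the methoxy-bearing alkene would be a reluctant acceptor of a ring carbon. The forecaster concluded with one figure for the barrier from these opposing pulls. For the geometry, the forecaster assumed a fairly synchronous cycle because the ring would couple the bond changes. The forecaster pictured H1 roughly midway between N1 and C5, with C7-C9 still long. The forecaster guessed one length for N1-H1 and one for H1-C5 to go with that picture. The forecaster concluded that the transition state would be central, since the hydrogen would be midway and the ring bond only partly broken.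

Now the calculation. The level is M06-2X/def2-TZVP//B3LYP-D3(BJ)/def2-SVP in the gas phase and the energies are given in electronic energy, unless something else is named; a barrier is counted from the complex of the two partners. Taking the height of the step across the methods, the barrier in electronic energy above the complex of the two partners in the gas phase, always with the saddle point and the minima on both sides as optimised at B3LYP-D3(BJ)/def2-SVP, comes to 51.1 kcal/mol at B3LYP-D3(BJ)/def2-SVP, 60.8 kcal/mol at ωB97M-V/def2-TZVP and 60.8 kcal/mol at M06-2X/def2-TZVP. The blind forecast of 40.0 kcal/mol for the barrier in electronic energy above the complex of the two partners at M06-2X/def2-TZVP//B3LYP-D3(BJ)/def2-SVP in the gas phase was 20.8 kcal/mol too low. For the step as a whole, the calculation has a reaction energy in electronic energy between the minima at the two ends of the path at M06-2X/def2-TZVP//B3LYP-D3(BJ)/def2-SVP in the gas phase that comes to -32.4 kcal/mol.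

What does each partner pay to reach the transition state? The electronic distortion energy of partner B at B3LYP-D3(BJ)/def2-SVP in the gas phase, 16.8 kcal/mol, is smaller than that of partner A, 55.8 kcal/mol. Set against that, the two partners meet with an electronic interaction energy of -23.8 kcal/mol between the two distorted partners at the transition state at B3LYP-D3(BJ)/def2-SVP in the gas phase. Turning to the frontier orbitals, the gap from the HOMO of partner B to the LUMO of partner A at B3LYP-D3(BJ)/def2-SVP, 7.4 eV, is larger than the gap from the HOMO of partner A to the LUMO of partner B at B3LYP-D3(BJ)/def2-SVP, 6.7 eV.

Next the geometry, starting with the hydrogen in flight. On the departing side, the path goes from an N1-H1 distance of 1.02 Å at the reactant end of the path to an N1-H1 distance of 1.10 Å at the transition state. The forecast of 1.20 Å for N1-H1 was 0.10 Å too long, which counts as a hit. On the receiving side, the optimised transition state has an H1-C5 distance of 1.73 Å. The forecast of 1.48 Å for H1-C5 was 0.25 Å too short. Now the carbon frame: the ring bond goes from a C8-C7 distance of 1.53 Å at the reactant end of the path to a C8-C7 distance of 2.17 Å at the transition state. The new carbon-carbon contact stands at a C7-C9 distance of 2.31 Å, on its way to a C7-C9 distance of 1.55 Å at the product end of the path.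

Lengths alone leave the electronic side open, so on to charges and bond orders. Bond orders are Wiberg bond orders in the IAO basis and charges are IAO charges, at B3LYP-D3(BJ)/def2-SVP. Between the two molecules, partner A has given up 0.14 e of charge at the transition state, and partner B has taken up 0.14 e of charge at the transition state. Nitrogen goes from a charge of -0.55 e on N1 at the reactant end of the path to a charge of -0.41 e on N1 at the transition state. The terminal carbon goes from a charge of -0.37 e on C5 at the reactant end of the path to a charge of -0.50 e on C5 at the transition state.

For the four bonds that form or break, the computed values are an H1-C5 bond order of 0.19, a C7-C9 bond order of 0.39 and a C8-C7 bond order of 0.31, alongside an N1-H1 bond order of 0.70. The two bonds that change order stand at a C8-N1 bond order of 1.41 and a C9-C5 bond order of 1.43.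

How far has each bond come? C8-C7 has made 67% of its change in bond order, and C7-C9 has made 40% of its change in bond order. On the hydrogen's side, N1-H1 has made 25% of its change in bond order, and H1-C5 has made 20% of its change in bond order. With C8-C7 this far ahead of the hydrogen, the cycle is less synchronous than the forecaster assumed. The path has a single stage, and along the path C8-C7 changes before N1-H1. In the hydrogen transfer, along the path N1-H1 and H1-C5 change together. The four forming and breaking bonds have made 38% of their change in bond order on average at the transition state. The blind forecast that the transition state would be central does not hold: the transition state is early.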